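One look at `C[S:8]C.c1ccc([CH2:7][F:9])cc1>>C[S+:8](C)[CH2:7]c1ccccc1.[F-:9]` and the first thought would be of a sulfur pushing a fluorine off a carbon. As drawn, from left to right, this step is a bimolecular alkylation of a sulfide by an alkyl halide to a sulfonium salt. Partner A is `C[S:8]C`, which bears S8, and partner B is `[F:9][CH2:7]c1ccccc1`, which bears C7 and F9. The drawing shows C7 as a methylene carbon on a phenyl ring, and that carbon carries F9. S8-C7 forms and C7-F9 breaks. The left side of the drawing is neutral, and the right side holds a cation and a fluoride anion.

The forecaster pictured the sulfur coming in at C7 from the side opposite F9. It argued that fluoride would leave poorly because the carbon-fluorine bond was strong and short. It judged the sulfur to be a neutral nucleophile of moderate strength. The phenyl ring was thought to help by stabilising the partial positive charge on C7. The forecaster concluded that this help would only partly offset the neutral sulfur and the poor leaving group when it guessed the barrier from the complex of the two partners.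

For the lengths, the forecaster reasoned that a reluctant leaving group would need much of its bond broken at the transition state. C7-F9 should therefore be stretched a good way there. S8-C7 was expected to stay long, because a soft sulfur would interact from a distance. The forecaster also reasoned that the charge-separated products would lie above the neutral complex. It concluded that the transition state should resemble those ions and sit late on the path.

Now the calculation takes over. The path has a single stage.

Start with the bond that has to go. Partner B begins with C7-F9 at 1.43 Å at the reactant end of the path. Then comes C7-F9 at 2.12 Å at the transition state. The forecast of 1.95 Å for C7-F9 was 0.17 Å too short.

Next is the sulfur side. The finished sulfonium has S8-C7 at 1.85 Å at the product end of the path. The saddle point shows S8-C7 at 2.40 Å at the transition state. The forecast of 2.35 Å for S8-C7 was 0.05 Å too short, which counts as a hit. The three reacting atoms make an angle S8-C7-F9 of 163° at the transition state.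

How far has each bond come? For that question, the bond orders are of Wiberg's kind, in the IAO basis and the charges are IAO charges, at B3LYP-D3(BJ)/ma-def2-SVP (with p functions on hydrogen). The optimised structure has S8-C7 with a bond order of 0.45 at the transition state and C7-F9 with a bond order of 0.23. S8-C7 stands at 48% of its change in bond order, and C7-F9 stands at 75% of its change in bond order. The two forming and breaking bonds have made 62% of their change in bond order on average. The blind forecast that the transition state would be late holds: this is a late transition state.

The charges tell where the electrons have gone. At the sulfur they run from S8 with a charge of 0.04 e at the reactant end of the path to S8 with a charge of 0.34 e at the transition state. At the fluorine they run from F9 with a charge of -0.38 e at the reactant end of the path to F9 with a charge of -0.81 e at the transition state. Counted by molecule, partner A has given up 0.39 e of charge at the transition state, and partner B has taken up 0.39 e of charge at the transition state.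

Now for the energies, and here the level is ωB97X-D/def2-TZVP//B3LYP-D3(BJ)/ma-def2-SVP (with p functions on hydrogen) in a conductor-like polarizable continuum model of acetonitrile and the energies are given in electronic energy, unless something else is named; a barrier is counted from the complex of the two partners; the geometries were optimised in that medium too. The step as drawn costs a reaction energy of 11.7 kcal/mol in electronic energy between the minima at the two ends of the path at ωB97X-D/def2-TZVP//B3LYP-D3(BJ)/ma-def2-SVP (with p functions on hydrogen) in a conductor-like polarizable continuum model of acetonitrile.

What does each partner pay on the way up? The electronic distortion energy of partner A at B3LYP-D3(BJ)/ma-def2-SVP (with p functions on hydrogen) in a conductor-like polarizable continuum model of acetonitrile, 0.3 kcal/mol, is smaller than that of partner B, 34.7 kcal/mol. Split by partner, the 0.3 kcal/mol of electronic energy to distort partner A, the 34.7 kcal/mol of electronic energy to distort partner B and the electronic interaction energy of -15.7 kcal/mol between them add up to the barrier of 19.3 kcal/mol in electronic energy above the separated molecules at B3LYP-D3(BJ)/ma-def2-SVP (with p functions on hydrogen) in a conductor-like polarizable continuum model of acetonitrile.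

The climb from the complex comes out as a 34.2 kcal/mol barrier in electronic energy above the complex of the two partners at ωB97X-D/def2-TZVP//B3LYP-D3(BJ)/ma-def2-SVP (with p functions on hydrogen) in a conductor-like polarizable continuum model of acetonitrile. The blind forecast of 28.0 kcal/mol for the barrier in electronic energy above the complex of the two partners at ωB97X-D/def2-TZVP//B3LYP-D3(BJ)/ma-def2-SVP (with p functions on hydrogen) in a conductor-like polarizable continuum model of acetonitrile was 6.2 kcal/mol too low.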